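`CC(C)(C)[C@H:7]1[CH:2]=[CH:4][CH2:5][O:3][C:9]1=O>>CC(C)(C)/[CH:7]=[CH:2]/[CH:4]=[CH2:5].O=[C:9]=[O:3]`

`O=[C:9]1[O:3][CH2:5][CH:4]=[CH:2][C@@H:7]1c1ccncc1>>O=[C:9]=[O:3].c1cc(/[CH:7]=[CH:2]/[CH:4]=[CH2:5])ccn1`

Taken from left to right as drawn, the one reaction is a retro-hetero-Diels-Alder loss of carbon dioxide from a 3,6-dihydro-2-pyranone to a diene and so is the other.

Same in both members: the left-hand side is one molecule, a six-membered ring with a single oxygen in it. Its ring atoms in order are C7, C2, C4, C5, O3 and C9, and C9 closes back onto C7. C9 also carries a carbonyl oxygen outside the ring. The right-hand side is two molecules: carbon dioxide, built from C9, O3 and that carbonyl oxygen, and an open-chain diene, C7, C2, C4, C5.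

Gone on the right: C7-C9 and C5-O3, the two bonds that break. No pair of atoms unbonded on the left is bonded on the right. The new double bonds are the thing to note: C7-C2, C4-C5 and O3-C9 each rise to a double bond, and C2-C4 drops to a single bond.

The one changed group sits on C7: a tert-butyl group in the tert-butyl member; in the 4-pyridyl member, a pyridine ring bound through the carbon opposite its nitrogen. So it stands directly on an atom whose bonds change, on both sides: on the left C7 is the ring carbon between C9 and C2, on the right it is a terminal carbon of the diene, double-bonded to C2.

The four reaction energies are electronic energies, computed for the gas phase; a difference of 1.0 kcal/mol or less is too close to call; above that, the lower reaction energy is the more negative or less positive one; one definition serves both members: right-hand side less left-hand side, taken between the separate, relaxed molecules of the two sides; the same structures, those optimised at B3LYP-D3(BJ)/def2-SVP, are used at both levels.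

The tert-butyl member has a reaction energy of 0.5 kcal/mol at B3LYP-D3(BJ)/def2-SVP, the 4-pyridyl member one of -5.1 kcal/mol: the 4-pyridyl member is lower in reaction energy by 5.6 kcal/mol.

The reaction energies at B3LYP-D3(BJ)/def2-TZVP are -6.9 kcal/mol (the tert-butyl member) and -11.6 kcal/mol (the 4-pyridyl member), so that the 4-pyridyl member lies 4.7 kcal/mol lower.

The difference, the 4-pyridyl member's reaction energy less the tert-butyl member's, is itself a reaction energy: that of a formal exchange, the 4-pyridyl member's reaction run forwards and the tert-butyl member's run backwards.

Between B3LYP-D3(BJ)/def2-SVP and B3LYP-D3(BJ)/def2-TZVP the shifts in reaction energy are -7.4 kcal/mol for the tert-butyl member, -6.5 kcal/mol for the 4-pyridyl member; with its sign, the difference is -5.6 kcal/mol before and -4.7 kcal/mol after the change, 0.9 kcal/mol apart.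

From 306 reactions of this class 387 pairs were formed and counted: this change of level shifts a reaction energy by 6.6 kcal/mol and the difference within a pair by 0.3 kcal/mol, median sizes; in eight pairs out of ten the difference changes by at most 0.8 kcal/mol; of 285 pairs with a lower member at B3LYP-D3(BJ)/def2-SVP, that member is still the lower at B3LYP-D3(BJ)/def2-TZVP in 259, the other one in none, and the call is too close in 26; this pair was itself counted.

If a further pair from the class is to be judged, the difference at B3LYP-D3(BJ)/def2-TZVP can be put equal to the one at B3LYP-D3(BJ)/def2-SVP, a rule that is off by 0.8 kcal/mol or less eight times out of ten; the lower member stays the lower in 259 of 285 pairs that can be ranked; the 0.3 kcal/mol of a difference compares with 6.6 kcal/mol for a reaction energy on its own: at least double; agreement between the two settings is counted; the accuracy of either level is a separate matter.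

In this pair the difference changes by 0.9 kcal/mol, outside the rule's 0.8 kcal/mol; the 4-pyridyl member stays the lower member, at B3LYP-D3(BJ)/def2-SVP and at B3LYP-D3(BJ)/def2-TZVP.

How often such an estimate holds was counted on some computed cases of the class; for further cases it may hold less often.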